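I start with the ring of atoms in which the bonds change, and I write the step out to find it: `F[C:4]([CH:6]=[CH2:8])=[CH2:3].CO/[CH:9]=[CH:7]/C#N>>CO[C@H:9]1[CH2:8][CH:6]=[C:4](F)[CH2:3][C@@H:7]1C#N`. The labels give me the ring. At the saddle point the reacting atoms form a ring of six atoms, running C3, C4, C6, C8, C9, C7 and back to C3.

Now I read the partners. C3 and C8 are the two methylene ends of the fluorinated molecule. Fluorine stands on C4, and C6 carries one hydrogen. In the other molecule the methoxy group stands on C9 and the cyano group on C7. I pair the ends. C8-C9 forms. C3-C7 forms. Two bonds form. C9-C7 drops to a single bond. C8-C6 drops to a single bond, and so does C4-C3. C6-C4 rises to a double bond. The drawn product holds a ring of six carbons, and fluorine is still on C4.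

The step drawn here, read from left to right, is a Diels-Alder reaction.

The transition state is endo, with the cyano group as the reference.

I fix the structures next. The saddle point and the minima on both sides were optimised at B3LYP-D3(BJ)/def2-SVP, in the gas phase. Every other level here is a single point on those structures. What does each of those levels do to the barrier? How high is the barrier at each one? And what reaction energy does each give?

The setting, unless another is named: electronic energy, B3LYP-D3(BJ)/def2-SVP, the gas phase, with a barrier measured from the separated molecules.

I take the shifts in order of names. Staying on this basis set, from B3LYP-D3(BJ)/def2-SVP to B3LYP/def2-SVP//B3LYP-D3(BJ)/def2-SVP the barrier, counted from the separated molecules, rises by 9.2 kcal/mol; both barriers are in electronic energy in the gas phase. Next I change the basis set alone, and from B3LYP-D3(BJ)/def2-SVP to B3LYP-D3(BJ)/def2-TZVP//B3LYP-D3(BJ)/def2-SVP the barrier, counted from the separated molecules, rises by 3.1 kcal/mol; both barriers are in electronic energy in the gas phase. Then a different functional and a different basis set come in at once, and from B3LYP-D3(BJ)/def2-SVP to M06-2X/6-31G(d)//B3LYP-D3(BJ)/def2-SVP the barrier, counted from the separated molecules, rises by 2.3 kcal/mol; both barriers are in electronic energy in the gas phase. I keep that functional and change its basis set, and from B3LYP-D3(BJ)/def2-SVP to M06-2X/def2-TZVP//B3LYP-D3(BJ)/def2-SVP the barrier, counted from the separated molecules, rises by 5.2 kcal/mol; both barriers are in electronic energy in the gas phase. One further functional remains on my list, and from B3LYP-D3(BJ)/def2-SVP to ωB97M-V/def2-TZVP//B3LYP-D3(BJ)/def2-SVP the barrier, counted from the separated molecules, rises by 5.9 kcal/mol; both barriers are in electronic energy in the gas phase.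

Now I write the barriers themselves, in the same order of levels. Keeping the structures of the saddle point and of the minima on both sides as B3LYP-D3(BJ)/def2-SVP gave them, the barrier in electronic energy above the separated molecules in the gas phase is 21.6 kcal/mol at B3LYP-D3(BJ)/def2-SVP, 30.8 kcal/mol at B3LYP/def2-SVP, 24.7 kcal/mol at B3LYP-D3(BJ)/def2-TZVP, 23.9 kcal/mol at M06-2X/6-31G(d), 26.8 kcal/mol at M06-2X/def2-TZVP and 27.5 kcal/mol at ωB97M-V/def2-TZVP.

Now the whole step, from the two separate partners to the drawn ring. I start with a reaction energy of -37.9 kcal/mol at B3LYP-D3(BJ)/def2-SVP in the gas phase, in electronic energy, between the separate, relaxed molecules of the two sides. The same order of levels brings a reaction energy of -29.8 kcal/mol at B3LYP/def2-SVP//B3LYP-D3(BJ)/def2-SVP in the gas phase, in electronic energy, between the separate, relaxed molecules of the two sides, then a reaction energy of -31.1 kcal/mol at B3LYP-D3(BJ)/def2-TZVP//B3LYP-D3(BJ)/def2-SVP in the gas phase, in electronic energy, between the separate, relaxed molecules of the two sides. Next I write a reaction energy of -44.3 kcal/mol at M06-2X/6-31G(d)//B3LYP-D3(BJ)/def2-SVP in the gas phase, in electronic energy, between the separate, relaxed molecules of the two sides and a reaction energy of -38.3 kcal/mol at M06-2X/def2-TZVP//B3LYP-D3(BJ)/def2-SVP in the gas phase, in electronic energy, between the separate, relaxed molecules of the two sides. I close on a reaction energy of -40.7 kcal/mol at ωB97M-V/def2-TZVP//B3LYP-D3(BJ)/def2-SVP in the gas phase, in electronic energy, between the separate, relaxed molecules of the two sides.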